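Look at the reactant `CC(=[C:3]=[NH2+])[N:8]([O-])[CH2:5]O` and read what sits around the reacting atoms. N8 carries three things: an oxygen with a formal negative charge, the methylene carbon C5, and a carbon that also bears a methyl group. C5 itself holds a hydroxyl group. That methyl-bearing carbon is doubly bonded to C3, and C3 is doubly bonded to a nitrogen with two hydrogens and a formal positive charge. C3 has only these two neighbours.

Now put the product `C/C(=[C:3](\N)[CH2:5]O)[N:8]=O` beside it. What has changed? C5, still with its hydroxyl group, is now bonded to C3. N8 has kept its oxygen, drawn now as a double bond, and the nitrogen on C3 is drawn as a plain amino group. So two bonds matter: C5-C3 forms and C5-N8 breaks. Count the ring of reacting atoms: C5, N8, the methyl-bearing carbon and C3, four atoms.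

You can now put the questions. How far is C5 from each of its two partners at the saddle point? Which of the two bonds has changed by the greater share? Does C5 carry charge while it is held between N8 and C3?

The geometry answers the opening question, and the calculation gives C5-C3 at 2.36 Å and C5-N8 at 2.20 Å at the transition state.

Before you weigh the bonds, one word on the measures: charges are IAO charges and bond orders are Wiberg bond orders in the IAO basis, at B3LYP-D3(BJ)/def2-SVP on the data set's geometries. The calculation gives a C5-C3 bond order of 0.37 at the transition state and a C5-N8 bond order of 0.28. On how much of its change each has made: C5-C3 stands at 37% of its change in bond order, and C5-N8 stands at 68% of its change in bond order. So which one is it? At the transition state, C5-N8 is further along than C5-C3. On where the saddle point stands between the two sides, this is a central transition state.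

And the charge on the hydroxymethyl carbon? The calculation gives a charge of 0.02 e on C5 at the transition state, beside a charge of 0.10 e on N8 and a charge of -0.09 e on C3.

Only now do you ask what this costs. A note on conventions: barriers are counted from the reactant as the data set optimised it on its own; unless something else is named they are given in electronic energy, in the gas phase, at B3LYP-D3/TZVP. The energies are the RGD1 data set's own, at B3LYP-D3/TZVP; the set assigned the saddle point to this reaction with a trained classifier and reports no path followed from it at a DFT level; bond orders and charges are ours, at B3LYP-D3(BJ)/def2-SVP on the data set's geometries.

How high is the climb? The calculation gives a 40.9 kcal/mol barrier in electronic energy at B3LYP-D3/TZVP in the gas phase (above the reactant as the data set optimised it on its own).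

How do the two sides compare? The calculation gives a reaction energy of -27.7 kcal/mol in electronic energy at B3LYP-D3/TZVP in the gas phase (between the molecules of the two sides, each as the data set optimised it on its own).

And the way back, with C5 returned to N8? For that the calculation gives a 68.5 kcal/mol reverse barrier in electronic energy at B3LYP-D3/TZVP in the gas phase (above the product as the data set optimised it on its own).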